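What sits on the reacting atoms in `[CH2:5]=[NH+:6][CH2-:4].CCO[C:7]1=[CH:8]CCC1>>CCO[C@@:7]12CCC[C@@H:8]1[CH2:4][NH:6][CH2:5]2`? C7 carries the ethoxy group and belongs to a five-membered ring, and its double-bond partner C8 carries one hydrogen and belongs to the same ring. C4 and C5 are bare methylene ends. Both are joined to N6, which carries one hydrogen and the formal positive charge, and C4 carries the formal negative charge.

Which bonds must change? Two new bonds form, C5-C7 and C4-C8. C5-N6 drops to a single bond, and C7-C8 drops to a single bond. The drawn product holds two fused five-membered rings and a neutral amine nitrogen. As drawn, from left to right, this step is a 1,3-dipolar cycloaddition of an azomethine ylide to an alkene. The group on the reacting carbon of the ring sits under the dipole's middle atom, and the ring that holds the reacting double bond points away from that atom.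

What should the structures promise for the climb? The forecaster reasoned that an ylide with no stabilizing groups should add to almost any alkene with ease. It thought the electron-rich enol ether a poorer match than an electron-poor alkene, and it expected that to raise the barrier a little. It expected a further cost from the cyclic, trisubstituted alkene, with C7 ending up fully substituted.

And the energy of the whole step? The forecaster reasoned that two sigma bonds in place of one carbon-carbon pi bond and the weak, charge-separated pi system of the ylide should make the step strongly downhill. It argued that the lost conjugation of the oxygen lone pair and eclipsing in the fused product should take a little of that back.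

How high is the climb? Unless the sentence names something else, read every energy as electronic energy at ωB97M-V/def2-TZVP on geometries from B3LYP-D3(BJ)/def2-SVP in the gas phase and every barrier as measured from the separated molecules. The calculation arrives at a barrier that comes to 5.8 kcal/mol above the separated molecules, in electronic energy at ωB97M-V/def2-TZVP//B3LYP-D3(BJ)/def2-SVP in the gas phase. The blind forecast of 9.0 kcal/mol for the barrier in electronic energy above the separated molecules at ωB97M-V/def2-TZVP//B3LYP-D3(BJ)/def2-SVP in the gas phase lies 3.2 kcal/mol over the calculated value.

From where is that barrier counted? The separated molecules are one starting point. The two partners also form a complex, a minimum of its own, and the same saddle point then has a barrier that comes to 9.5 kcal/mol above the complex of the two partners, in electronic energy at ωB97M-V/def2-TZVP//B3LYP-D3(BJ)/def2-SVP in the gas phase.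

How far apart do the two zeros lie on the geometries' own level? Counted from the complex of the two partners the barrier in electronic energy at B3LYP-D3(BJ)/def2-SVP in the gas phase is 6.4 kcal/mol higher than counted from the separated molecules. The depth of the complex is no sharp number here: in a double-zeta basis close partners borrow each other's basis functions, and that lowers both the complex and the transition state by a few kcal/mol against the separated molecules.

What do other levels make of the same structures? That question takes the saddle point and its neighbours unchanged. With the saddle point and the minima on both sides kept as optimised at B3LYP-D3(BJ)/def2-SVP, the barrier in electronic energy above the separated molecules in the gas phase comes to 3.1 kcal/mol at B3LYP-D3(BJ)/def2-SVP, 2.5 kcal/mol at PBE0-D3(BJ)/def2-SVP, 7.2 kcal/mol at ωB97X-D/def2-TZVP and 5.8 kcal/mol at ωB97M-V/def2-TZVP. Two of those values can also be read as shifts. With B3LYP-D3(BJ)/def2-SVP as the reference, PBE0-D3(BJ)/def2-SVP//B3LYP-D3(BJ)/def2-SVP moves the barrier, counted from the separated molecules, by no more than 0.6 kcal/mol, in electronic energy in the gas phase: the two values count as about the same. With B3LYP-D3(BJ)/def2-SVP as the reference, ωB97X-D/def2-TZVP//B3LYP-D3(BJ)/def2-SVP gives a barrier, counted from the separated molecules, that is 4.1 kcal/mol higher, in electronic energy in the gas phase.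

Where does the step lead? The reaction ends with a reaction energy of -70.3 kcal/mol between the separate, relaxed molecules of the two sides, in electronic energy at ωB97M-V/def2-TZVP//B3LYP-D3(BJ)/def2-SVP in the gas phase. The blind forecast of -52.0 kcal/mol for the reaction energy in electronic energy between the separate, relaxed molecules of the two sides at ωB97M-V/def2-TZVP//B3LYP-D3(BJ)/def2-SVP in the gas phase lies 18.3 kcal/mol over the calculated value. The path itself shows a reaction energy of -66.5 kcal/mol between the minima at the two ends of the path, in electronic energy at ωB97M-V/def2-TZVP//B3LYP-D3(BJ)/def2-SVP in the gas phase. The same path has a reaction energy of -55.8 kcal/mol between the minima at the two ends of the path, in electronic energy at B3LYP-D3(BJ)/def2-SVP in the gas phase.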